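Exam question: for the step `CC(=O)N(C)c1cccc[c:9]1-[c:1]1[n:2][o:6][c:3](=O)[o:5]1>>CC(=O)N(C)c1cccc[c:9]1[N:2]=[C:1]=[O:5].O=[C:3]=[O:6]`, how high is the barrier, how far apart are the atoms of the changing bonds at the transition state, and what kind of transition state is it?

The forecaster pictured one coupled event in which the ring would open and the aryl carbon C9 would slide from C1 to N2.

The drawn structures give the frame for that picture. The reactant carries a five-membered ring of one nitrogen, two oxygens and two carbons, with a carbonyl oxygen on one of the carbons. An aryl ring joins it through a single carbon-carbon bond, and the neighbouring aryl position bears the amide group. By the labels, C1 is bonded to C9, N2 and O5, C3 is bonded to O5, O6 and the carbonyl oxygen, and O6 closes the ring onto N2. Across the arrow C9-N2 forms, while C9-C1, N2-O6 and C3-O5 break. C1-O5 rises to a double bond and O6-C3 rises to a double bond, so C1, N2 and O5 make up the isocyanate unit, and C3 and O6 leave with the carbonyl oxygen as carbon dioxide.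

As drawn, from left to right, this step is a loss of carbon dioxide from a dioxazolone to an isocyanate (the Lossen type).

The forecaster judged the height of the barrier from the trade in this step: a weak nitrogen-oxygen bond would be given up, and the release of carbon dioxide and the formation of the isocyanate should pay strongly for it. It reasoned that C3-O5 would be stretched well beyond a normal single bond at the saddle point and would stop short of separation, since the carbon dioxide fragment could finish leaving on the far side. The forecaster expected the forming C9-N2 bond to be still long at that point, while the aryl group would bridge C1 and N2. The forecaster concluded that bond breaking and bond making would be balanced at the transition state, which should make it central.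

Now the calculation, beginning with the bonds that have to go. The reactant end has N2-O6 measuring 1.41 Å at the reactant end of the path, C3-O5 measuring 1.38 Å and C9-C1 measuring 1.46 Å. The saddle point between the two ends carries a single imaginary frequency of 437i cm-1, and the path runs in one stage.

Take the new bond at that saddle point. The optimised structure has C9-N2 measuring 2.14 Å at the transition state. The forecast of 2.10 Å for C9-N2 was 0.04 Å too short, which counts as a hit. At the far end of the path, the same pair of atoms shows C9-N2 measuring 1.39 Å at the product end of the path. The old link of the aryl carbon comes next, with C9-C1 measuring 1.52 Å at the transition state.

Inside the ring, the carbonyl side opens at C3-O5 measuring 2.05 Å. The forecast of 1.85 Å for C3-O5 was 0.20 Å too short. The nitrogen side of the ring stands at N2-O6 measuring 1.95 Å.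

Distances alone leave open how far each bond has come, and for that question by bond order is meant the Wiberg bond order in the IAO basis, by charge the IAO charge, at B3LYP-D3(BJ)/def2-SVP. The aryl carbon's two bonds have a bond order of 0.19 for C9-N2 at the transition state and a bond order of 0.86 for C9-C1. In the ring, the bond order of N2-O6 at the transition state, 0.34, is larger than that of C3-O5, 0.24. The two bonds that end up double have a bond order of 1.47 for C1-O5 at the transition state and a bond order of 1.65 for O6-C3.

The ring oxygens can be followed by their charges. On the carbonyl side of the ring the calculation has O5 with a charge of -0.30 e at the reactant end of the path and O5 with a charge of -0.46 e at the transition state. The oxygen bonded to nitrogen has O6 with a charge of -0.21 e at the reactant end of the path and O6 with a charge of -0.32 e at the transition state.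

Progress puts these bond orders on one scale. C9-N2 stands at 17% of its change in bond order, and C9-C1 stands at 18% of its change in bond order. For the two ring bonds, N2-O6 stands at 66% of its change in bond order, and C3-O5 stands at 76% of its change in bond order. Overall, bond breaking is thus ahead of bond making, where the forecaster had expected the two to be balanced. At the transition state, C9-C1 and C9-N2 are about equally far along. As for the sequence, along the path C9-N2 lags behind N2-O6, and along the path C3-O5 changes before C9-C1.

The motion across the saddle point tells the same atoms apart in another way. Of the stretching of the four forming and breaking bonds in the imaginary mode, N2-O6 makes up 43%, and of the stretching of the four forming and breaking bonds in the imaginary mode, C3-O5 makes up 37%. For the aryl carbon's bonds, of the stretching of the four forming and breaking bonds in the imaginary mode, C9-N2 makes up 20%, and of the stretching of the four forming and breaking bonds in the imaginary mode, C9-C1 makes up 1%.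

Two overall measures close this part. On average the four forming and breaking bonds stand at 44% of their change in bond order at the transition state, and the structure has a synchronicity of 0.60 at the transition state. On the look of the saddle point, the blind forecast that the transition state would be central holds: this is a central transition state.

That leaves the energies. Unless something else is named, an energy here is an electronic energy at B3LYP-D3(BJ)/def2-TZVP on geometries from B3LYP-D3(BJ)/def2-SVP in the gas phase, and a barrier is counted from the reactant at its lowest located minimum. Between the two sides of the reaction the calculation finds a reaction energy of -49.2 kcal/mol in electronic energy between the separate, relaxed molecules of the two sides at B3LYP-D3(BJ)/def2-TZVP//B3LYP-D3(BJ)/def2-SVP in the gas phase.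

Continuum media are the next check on the climb. Going from the gas phase to the SMD (solvation model based on density) continuum model of acetonitrile at B3LYP-D3(BJ)/def2-SVP, in electronic energy, moves the barrier, counted from the reactant at its lowest located minimum, by 0.4 kcal/mol, which counts as about the same. Going from the gas phase to the SMD (solvation model based on density) continuum model of toluene at B3LYP-D3(BJ)/def2-SVP, in electronic energy, moves the barrier, counted from the reactant at its lowest located minimum, by 0.0 kcal/mol, which counts as about the same.

The height of the climb itself depends on the functional and basis set. On the geometries optimised at B3LYP-D3(BJ)/def2-SVP, the saddle point's and those of the minima on both sides, the barrier in electronic energy above the reactant at its lowest located minimum in the gas phase comes to 40.1 kcal/mol at B3LYP-D3(BJ)/def2-SVP, 39.3 kcal/mol at B3LYP/6-31G(d), 48.3 kcal/mol at M06-2X/def2-TZVP, 45.0 kcal/mol at ωB97X-D/def2-TZVP and 36.4 kcal/mol at B3LYP-D3(BJ)/def2-TZVP. The blind forecast of 32.0 kcal/mol for the barrier in electronic energy above the reactant at its lowest located minimum at B3LYP-D3(BJ)/def2-TZVP//B3LYP-D3(BJ)/def2-SVP in the gas phase was 4.4 kcal/mol too low. For steps of this kind the more reliable ωB97M-V/def2-TZVP puts the reaction energy about 7 kcal/mol higher than B3LYP-D3(BJ)/def2-TZVP does, which would make it about -42 kcal/mol for this step. ωB97M-V/def2-TZVP also gives this step a barrier of 44.5 kcal/mol.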